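`FC(F)(F)[C:3]#[N+:7][O-:1].COC[CH:4]=[CH2:9]`

Let us start at the board with what stays the same in both reactions. The alkene partner is `[CH2:9]=[CH:4]COC` each time, with its double bond between C4 and C9. The other partner always brings the linear chain of C3, N7 and O1. In both reactions two bonds form, C3-C4 and O1-C9, while C3-N7 drops to a double bond and C4-C9 drops to a single bond. The drawn products each hold a ring of five atoms, with the methoxymethyl chain still on its carbon.

Now the one thing we have changed: the group on C3. We draw it as trifluoromethyl in `[O-:1][N+:7]#[C:3]C(F)(F)F` and as isopropyl in `CC(C)[C:3]#[N+:7][O-:1]`. That group sits directly on an atom that gains a bond, and two bonds away from N7's neighbour O1, which gains the other one. So we have two questions on the board. What does the swap do to the barrier? And where in the transition state do the two reactions part ways, if they do?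

We need energies for the barrier. Throughout, the level is ωB97M-V/def2-TZVP//B3LYP-D3(BJ)/def2-SVP in the gas phase and the energies are given in electronic energy, unless something else is named; a barrier is counted from the separated molecules. In the calculation, going from the isopropyl member to the trifluoromethyl member lowers the barrier in electronic energy above the separated molecules at ωB97M-V/def2-TZVP//B3LYP-D3(BJ)/def2-SVP in the gas phase by 2.4 kcal/mol, from 12.6 kcal/mol to 10.2 kcal/mol. Set beside that, the barrier in electronic energy above the separated molecules at B3LYP-D3(BJ)/def2-SVP in the gas phase for the trifluoromethyl member, 5.2 kcal/mol, is lower than that for the isopropyl member, 7.4 kcal/mol.

Let us put the two transition states next to each other. For what follows, the bond orders are of Wiberg's kind, in the IAO basis and the charges are IAO charges, at B3LYP-D3(BJ)/def2-SVP. We ask where each one stands on its path, and the calculation finds that the transition state is early in both members. How far have the new bonds come, and how evenly? Here the two members are about the same in the mean share of their change in bond order that the two forming bonds have made, the charge on C9 and the synchronicity, all at the transition state.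

We turn to the atoms themselves, beginning with the one that carries the changed group. For this atom, the charge on C3 at the transition state of the trifluoromethyl member, -0.04 e, is more negative than that at the transition state of the isopropyl member, 0.03 e. Across the forming bond sits C4, where the trifluoromethyl member has a charge of -0.14 e on C4 at the transition state of the trifluoromethyl member and the isopropyl member has a charge of -0.16 e on C4 at the transition state of the isopropyl member.

Where does each step end once the ring has closed? Computed for the two products, the reaction energy in electronic energy between the separate, relaxed molecules of the two sides at ωB97M-V/def2-TZVP//B3LYP-D3(BJ)/def2-SVP in the gas phase for the trifluoromethyl member, -57.2 kcal/mol, is lower than that for the isopropyl member, -49.1 kcal/mol.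

That leaves the opposite end of the chain, the atom that closes onto C9. What charge does O1 carry in each member? In the optimised structures, the charge on O1 at the transition state of the isopropyl member, -0.32 e, is more negative than that at the transition state of the trifluoromethyl member, -0.28 e.

Does the charge on O1 go along with the barrier here?

In this pair the lower barrier in electronic energy above the separated molecules at ωB97M-V/def2-TZVP//B3LYP-D3(BJ)/def2-SVP in the gas phase goes with the less negative charge on O1 at the transition state.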